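We begin at the reactant end of the path, with both partners on the board and each bond as drawn. The reaction in front of us is `C[C:5]#[N+:8][CH2-:3].COC[C:1]#[CH:2]>>COC[C:1]1=[CH:2][CH2:3][N:8]=[C:5]1C`. As drawn, from left to right, this step is a 1,3-dipolar cycloaddition of a nitrile ylide to an alkyne.

Take the left partner. Its reacting part is the three-atom chain C5, N8, C3. C5 carries the methyl group and a triple bond to N8, N8 carries the formal positive charge and a single bond to C3, and C3 is a methylene end with the formal negative charge. Now the right partner. C1 and C2 are the two alkyne carbons, joined by a triple bond. C2 carries one hydrogen, and C1 carries the methoxymethyl group.

Now we look across the arrow. Two bonds form, C5-C1 and C3-C2. They tie the two ends of the chain to the two alkyne carbons. The product as drawn holds a five-membered ring and bears no formal charges. Inside that ring we draw one double bond between two carbons and one between carbon and nitrogen. C1-C2 is drawn triple on the left of the arrow and double on the right. C1 keeps the methoxymethyl group, and C5 keeps the methyl group.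

What we want from the path is the place of the saddle point, its height, and the state of the atoms on either side of it. We fix our terms now. Unless the sentence names something else, read every energy as electronic energy at B3LYP-D3(BJ)/def2-SVP in the gas phase and every barrier as measured from the complex of the two partners. By bond order is meant the Wiberg bond order in the IAO basis.

We put a finger on C5 and C1, and another on C3 and C2: at 25% of the stretch of the path in which the bonds change, the electronic energy at B3LYP-D3(BJ)/def2-SVP in the gas phase is 7.0 kcal/mol above the complex of the two partners, with C5-C1 at 2.50 Å (bond order 0.17), C3-C2 at 2.51 Å (0.19). On the board we mark the top of the climb. Where does the transition state lie? The transition state comes at 27% of the stretch of the path in which the bonds change. Is that transition state early or late? Early or late is judged here by the bond orders: on average the two forming bonds have come 18% of their way at the transition state (early under 40%, late over 60%), which makes it early; the place on the way, in per cent of the stretch, is a second measure. And how high does it stand above the two partners? The climb comes out as a barrier of 7.0 kcal/mol at B3LYP-D3(BJ)/def2-SVP in the gas phase, in electronic energy, above the complex of the two partners. Beside it stands a barrier of 8.7 kcal/mol at ωB97M-V/def2-TZVP//B3LYP-D3(BJ)/def2-SVP in the gas phase, in electronic energy, above the complex of the two partners. The path has a single stage.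

Then we put our fingers back on C5-C1 and C3-C2: at 74% of the stretch of the path in which the bonds change, the electronic energy at B3LYP-D3(BJ)/def2-SVP in the gas phase is 36.2 kcal/mol below the complex of the two partners, with C5-C1 at 1.99 Å (bond order 0.76), C3-C2 at 1.78 Å (0.88). At 74% of that stretch the path is not yet at its end: the energy there lies 54.6 kcal/mol above the minimum at the product end of the path. The calculation gives a reaction energy of -90.8 kcal/mol at B3LYP-D3(BJ)/def2-SVP in the gas phase, in electronic energy, between the minima at the two ends of the path.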